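Every bond stays the same on both sides of this step, and start and end are drawn alike, which is the first thing to hold on to when you ask what it costs to swing these rings past each other. Here is the molecule: `N#CSc1ccc(NC(=O)c2n[n:5][n:6](-[c:1]3[cH:3]c(Cl)cc[c:9]3[CH3:2])[c:4]2[CH3:8])cc1`. Find the link between the rings: N6 of a triazole ring is bonded to C1 of a benzene ring, and that bond, N6-C1, is the moving part. The energies and structures stem from the neural network potential OrbMol v2. Around that bond, the benzene ring holds a chloro group on the carbon next to C3, and the triazole ring holds an amide on the carbon next to C4, whose nitrogen leads to a second benzene ring with a thiocyanate group at its far end. The motion is a turn about the bond linking two aromatic rings, through the plane. Now read the edges of the moving bond. Of the four atoms beside the axis, C9 bears a methyl group, C3 bears a hydrogen, C4 bears a methyl group and N5 is bare. The drawing leaves some questions open. Which atoms pass each other? How near do the hydrogens on those edges come? Does the bond itself stretch on the way? And what is the price in energy? Take the shape first. The twist about N6-C1 reads 0° at the top of the barrier, against about 70° in the starting form and about 70° in the final form. At the top of the barrier C4 faces C3 and N5 faces C9. The torsion angle C4-N6-C1-C9 is 180° at the top of the barrier. Where C4 passes C3, the nearest approach is H8···H3 at 2.02 Å. On the edge where N5 faces C9, the closest contact at the top of the barrier is N5···H2 at 2.49 Å. N6-C1 passes from 1.43 Å through 1.44 Å at the top of the barrier to 1.43 Å. The angle N6-C1-C3 stays at 118° throughout. The potential was fitted to ωB97M-V with def2-TZVPD. Now for the price. Gas-phase electronic energy is meant, measured from the starting form, where nothing else is named. The passage takes a climb of 8.5 kcal/mol in electronic energy to the saddle point and carries a free energy barrier of 10.9 kcal/mol at 298 K (low modes treated after Grimme). The path began from a single starting conformer. End minus start comes to 0.0 kcal/mol in electronic energy, and the two count as level. The free energy of the step at 298 K comes to -0.3 kcal/mol. The passage with C4 facing C9 was not computed.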